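`C[S@@:7](=[N:5]C(=O)C#N)[C:2](C)(C)[CH3:9]`

On the sulfur S7 of `C[S@@:7](=[N:5]C(=O)C#N)[C:2](C)(C)[CH3:9]` sit three groups: a methyl group, the carbon C2, and the nitrogen N5, drawn doubly bonded to S7. N5 carries a carbonyl group, and the carbonyl carbon bears a cyano group. C2 bears two methyl groups and C9, itself a methyl carbon, which holds the hydrogen H9. The drawing gives S7 a defined configuration. On the product side stand `C[S:7][NH:5]C(=O)C#N` and `C[C:2](C)=[CH2:9]`. As drawn, from left to right, this step is a syn elimination of a sulfilimine over five centres, the nitrogen taking the beta hydrogen, giving an alkene and a sulfenamide. H9 passes from C9 to N5: the H9-C9 bond breaks and the H9-N5 bond forms. The C2-S7 bond breaks, which parts the carbon skeleton from the sulfur. The C9-C2 bond rises to a double bond, and C9 becomes the methylene end of the alkene. The sulfur-nitrogen bond is drawn double in the reactant and single in the sulfenamide. In that product N5 holds the former H9, S7 and the carbonyl group, and S7 is drawn with two bonds, one to its methyl group and one to N5. Barriers are told in electronic energy, at B3LYP-D3(BJ)/def2-SVP; nothing was optimised in a solvent model: the gas-phase geometries are kept, and the energy in such a model is computed on them as they are; each barrier stands above the reactant at its lowest located minimum. The barrier of this step is 21.2 kcal/mol in the gas phase, 22.3 kcal/mol in a conductor-like polarizable continuum model of toluene, and the shift is +1.1 kcal/mol. Across the 75 steps counted in this class, the median of the shifts is +1.7 kcal/mol, and +0.7 kcal/mol to +2.5 kcal/mol is the span of eight in ten; this step, itself counted, lies within that span. Should a further step of the class come up, the class's rule gives that step's barrier in the conductor-like model of toluene as the one in the gas phase plus 1.7 kcal/mol, the margin being 1.0 kcal/mol, the farthest that the span runs from its median; the margin takes up the spread of the shift: how near a continuum model comes to a real solvent is another matter; with 1.0 kcal/mol of margin on 1.7 kcal/mol, eight cases of ten share the sign of the shift, while its size runs from +0.7 kcal/mol to +2.5 kcal/mol. With this step's own numbers the rule reads 21.2 kcal/mol plus 1.7 kcal/mol, or 22.9 kcal/mol; in the conductor-like model of toluene the calculation finds 22.3 kcal/mol, so that 0.6 kcal/mol lies between the two, inside the margin; with nothing added the gap would be 1.1 kcal/mol. On the same geometries the more reliable ωB97M-V/def2-TZVP gives this step a gas-phase barrier of 33.2 kcal/mol.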